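Let us put on the board what the forecaster could see, and what not. It saw the drawn structures, the list of changing bonds, and nothing of any number. The reactant is `C=[CH:2][CH2:4][CH:9]=O`, and the two products are `C=[C:2]=[CH2:4]` and `O=[CH2:9]`. We read the changes off the drawings. H2 sits on C2 in the reactant and on C9 in the product. C2-H2 breaks, C9-H2 forms, C4-C9 breaks, and C4-C2 rises to a double bond. The reacting atoms H2, C2, C4 and C9 form a ring of four atoms at the saddle point.

Now the reasoning from the structures alone. The forecaster reasoned that a hydrogen handed over within so small a ring would cost a great deal. It thought the bond from the vinylic carbon to its hydrogen would be strong, and it expected no neighbouring group to steady the cumulated product. The forecaster argued that the carbonyl group could help somewhat in taking up the hydrogen, but it expected the cumulated double bonds to make the product side costly in energy. The forecaster concluded that the barrier would be high and that the transition state should be late. For the geometry it expected C2-H2 to be stretched beyond its normal length, and it expected C4-C9 to be largely broken.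

The RGD1 data set reports no path followed from this saddle point at a DFT level; it assigned the saddle point to this reaction with a trained classifier. The saddle point and the energies are the set's: electronic energies at B3LYP-D3/TZVP in the gas phase, each side as the set optimised it, each molecule on its own. Ours, at B3LYP-D3(BJ)/def2-SVP on the set's geometries, are the bond orders (Wiberg, IAO basis) and the IAO charges.

We begin with the geometry of the four-atom ring. For the hydrogen's old bond the optimised saddle point has a C2-H2 distance of 1.59 Å at the transition state. On that length, the forecast of 1.45 Å for C2-H2 was 0.14 Å too short, which counts as a hit. The new partner of the hydrogen comes next on the board: C9-H2 at the transition state, 1.25 Å, is shorter than C2-H2, 1.59 Å. Then we turn to the carbon-carbon bond, where we find a C4-C9 distance of 1.83 Å at the transition state. The forecast of 2.20 Å for C4-C9 was 0.37 Å too long.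

The bond orders describe the same picture in another currency. Between the two breaking bonds, the bond order of C4-C9 at the transition state, 0.58, is larger than that of C2-H2, 0.24. The forming bond shows a C9-H2 bond order of 0.60 at the transition state, and beside it stands a C4-C2 bond order of 1.25. How far has each bond come in its share of the change? For the two bonds to hydrogen, C9-H2 has made 65% of its change in bond order, and C2-H2 has made 75% of its change in bond order. For the carbon-carbon bond, C4-C9 has made 41% of its change in bond order. Set against it, at the transition state, C9-H2 is further along than C4-C9, and C2-H2 is further along than C4-C9 at the transition state. The analysis also yields a synchronicity of 0.84 at the transition state. Over the whole set, the three forming and breaking bonds have made 60% of their change in bond order on average at the transition state. As to where the saddle point stands between the two sides, the blind forecast that the transition state would be late holds: the transition state is late.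

The energies remain. Comparing the two sides, we have a reaction energy that comes to 37.3 kcal/mol. For the way back there is a 48.6 kcal/mol reverse barrier above the separate products. In the forward direction the calculation gives an 85.9 kcal/mol barrier above the reactant. Against this figure, the blind forecast of 80.0 kcal/mol for the barrier was 5.9 kcal/mol too low.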